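`CN(C)C(=O)[CH:7]=[N+:3]=[N-:6].COC[C:5]#[N:1]`

Two bonds to make, C7-C5 and N6-N1, both read off `CN(C)C(=O)[CH:7]=[N+:3]=[N-:6].COC[C:5]#[N:1]>>COC[C:5]1=[N:1][N:6]=[N:3][C@@H:7]1C(=O)N(C)C`. As drawn, from left to right, this step is a 1,3-dipolar cycloaddition of a diazo compound to a nitrile. Left side to begin with. The diazo compound is a diazoacetamide: C7 carries one hydrogen and a dimethylamide group through the amide carbon, and its chain runs on from C7 to N3 to N6, with a formal plus on N3 and a formal minus on N6. The partner is methoxyacetonitrile, where C5 is the nitrile carbon, triple-bonded to N1, and holds a methoxymethyl group. Note to self: C7-C5 joins a carbon of one molecule to a carbon of the other, and N6-N1 joins the end nitrogen of the diazo chain to the nitrile nitrogen. No atom leaves either partner, and no bond is lost outright. C7-N3 drops to a single bond, and C5-N1, triple on the left, is drawn double on the right. The product is one molecule with a ring of five atoms, C5, N1, N6, N3 and C7, and it has no formal charges as drawn. C7 is now a stereocentre bonded to hydrogen, the amide carbon, N3 and C5, and the product is drawn as one configuration. All energies are electronic energies in the gas phase; by reaction energy is meant the difference between the separate, relaxed molecules of the two sides; one set of geometries, optimised at B3LYP-D3(BJ)/def2-SVP, serves both levels. This step's reaction energy reads -7.0 kcal/mol at M06-2X/def2-TZVP and -12.1 kcal/mol at ωB97M-V/def2-TZVP, a shift of -5.1 kcal/mol. For this class (63 counted steps), shifts run from -5.3 kcal/mol to -3.9 kcal/mol in eight cases of ten, with a median of -4.5 kcal/mol; this step is among those counted and lies inside that span. With a further step of this class in hand, its reaction energy at M06-2X/def2-TZVP less 4.5 kcal/mol stands for the one at ωB97M-V/def2-TZVP, usually to within 0.8 kcal/mol (how far the span above reaches from its median); the margin tells how well the one level can stand in for the other in this class, not how accurate either is. On this step: -7.0 kcal/mol less 4.5 kcal/mol gives -11.5 kcal/mol; the value computed at ωB97M-V/def2-TZVP is -12.1 kcal/mol, a gap of 0.6 kcal/mol, inside the margin.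

How often such an estimate holds was counted on some computed cases of the class; for further cases it may hold less often.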